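Frontier orbital energies open the reading of the reaction `O=[S:9]1CCC1.N#Cc1ccc([C:8](=[O:4])[O:2][OH:1])cc1>>O=[S:9]1(=[O:1])CCC1.N#Cc1ccc([C:8]([OH:4])=[O:2])cc1`, in which partner A is `O=[S:9]1CCC1`, which bears S9, and partner B is `N#Cc1ccc([C:8](=[O:4])[O:2][OH:1])cc1`, which bears O1, O2, O4, H1 and C8. The calculation places the HOMO of partner A at -6.1 eV at B3LYP-D3(BJ)/def2-SVP and the LUMO of partner A at 0.3 eV at B3LYP-D3(BJ)/def2-SVP. For the other molecule it places the HOMO of partner B at -7.9 eV at B3LYP-D3(BJ)/def2-SVP and the LUMO of partner B at -2.8 eV at B3LYP-D3(BJ)/def2-SVP. Which way can electrons pass between these levels? Across the two partners, the gap from the HOMO of partner B to the LUMO of partner A at B3LYP-D3(BJ)/def2-SVP, 8.2 eV, is larger than the gap from the HOMO of partner A to the LUMO of partner B at B3LYP-D3(BJ)/def2-SVP, 3.3 eV. The step drawn here, read from left to right, is an oxidation of a sulfoxide to a sulfone by a peracid. The barrier is computed for the neutral sulfoxide and the neutral peracid in the gas phase, so it gives no rate, and this step alone does not show how a sulfoxide compares with its sulfide. Partner A is a four-membered ring of one sulfur and three methylene groups. Its sulfur, S9, already carries one oxygen. Partner B is a benzene ring with a cyano group on one carbon and, para to it, a peracid group. In that group, C8 is the carbonyl carbon and O4 the carbonyl oxygen, O2 links C8 to O1, and O1 carries H1. Reading the two sides of the drawing, two bonds form, S9-O1 and H1-O4, and two break, O1-H1 and O1-O2. O2-C8 rises to a double bond, and C8-O4 drops to a single bond. Does the oxygen transfer to sulfur take place in the same stage as the shift of the hydrogen? Which bond has come furthest at the saddle point, and where does that point lie between the two ends?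

The optimised saddle point has a single imaginary frequency of 341i cm-1, and its reacting bonds measure 2.13 Å for S9-O1 and 1.70 Å for H1-O4 and 1.00 Å for O1-H1 and 1.79 Å for O1-O2 at the transition state. For comparison, the breaking bonds stand at an O1-O2 distance of 1.42 Å at the reactant end of the path and an O1-H1 distance of 0.99 Å. The forming bonds reach an S9-O1 distance of 1.48 Å at the product end of the path and an H1-O4 distance of 1.00 Å. By bond order is meant the Wiberg bond order in the IAO basis, by charge the IAO charge, at B3LYP-D3(BJ)/def2-SVP. How far has each bond come at this point? O1-O2 stands at 46% of its change in bond order at the transition state, while S9-O1 stands at 29% of its change in bond order. On the hydrogen's side, H1-O4 stands at 11% of its change in bond order, and O1-H1 stands at 4% of its change in bond order. As for the sequence, along the path S9-O1 lags behind O1-O2, and along the path H1-O4 and O1-H1 change together. The path has a single stage. The four forming and breaking bonds have made 23% of their change in bond order on average at the transition state, and the saddle point is early. Which motions make up the imaginary mode? O1-O2 makes up 52% of the stretching of the four forming and breaking bonds in the imaginary mode, and S9-O1 makes up 45% of the stretching of the four forming and breaking bonds in the imaginary mode. Which partner gives electrons at this point? Partner A has given up 0.41 e of charge at the transition state, and partner B has taken up 0.41 e of charge at the transition state.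

How high is the saddle point, and where does the step end? Unless the sentence names something else, read every energy as free energy (low modes after Grimme, 1 atm) at ωB97M-V/def2-TZVP on geometries from B3LYP-D3(BJ)/def2-SVP in the gas phase and every barrier as measured from the complex of the two partners. The calculation gives a barrier of 21.0 kcal/mol above the complex of the two partners, in free energy (low modes after Grimme, 1 atm) at ωB97M-V/def2-TZVP//B3LYP-D3(BJ)/def2-SVP in the gas phase. The step closes with a reaction energy that comes to -76.6 kcal/mol between the minima at the two ends of the path, in free energy (low modes after Grimme, 1 atm) at ωB97M-V/def2-TZVP//B3LYP-D3(BJ)/def2-SVP in the gas phase.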